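On seeing the structures, the forecaster thought of a swap of two nitrogen groups between neighbouring carbons. The reactant is `N[N:1](N)[C:9](N)(N)[CH2:2][NH2:8]` and the product is `N[N:1](N)[CH2:2][C:9](N)(N)[NH2:8]`. As drawn, N1 carries two amino groups and sits on C9, and C9 carries two further amino groups. N8 is a plain amino nitrogen on the methylene carbon C2. To reach the product, C9-N1 breaks and C2-N8 breaks. C9-N8 forms and C2-N1 forms. The four reacting atoms make a ring of four atoms at the transition state.

What could be said from that alone? The forecaster reasoned that C9 bears three nitrogens and C2 one on either side of the arrow, so the two ends should be closely balanced in energy. The saddle point was therefore expected to be central. The forecaster argued that the two amino groups staying on C9 would support that carbon while N1 departs, and that this should soften the cost somewhat. The forecaster judged the exchange costly all the same, because two carbon-nitrogen bonds would be partly broken while the new ones would be only partly made. Both new bonds were expected to be long partial bonds at the saddle point. The forecaster thought that C9 would pull N8 in more tightly, so that C2-N1 should be the longer of the two.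

What has to be known to test this? To begin with, the geometry of the ring. For the bond between the plain amino nitrogen and C9, the optimised saddle point has a C9-N8 distance of 2.36 Å at the transition state. The forecast of 2.00 Å for C9-N8 is 0.36 Å shorter than the calculated value. How close has N1 come to the methylene carbon? The same structure shows a C2-N1 distance of 2.03 Å. On this distance, the forecast of 2.10 Å for C2-N1 is 0.07 Å longer than the calculated value and counts as a hit. The guess that C2-N1 would be the longer of the two new bonds does not hold, however: C9-N8 is the longer.

And the two old bonds? They stand at a C9-N1 distance of 2.53 Å and a C2-N8 distance of 2.03 Å.

Lengths alone do not say how much bonding is left, and a convention is needed: the bond orders are of Wiberg's kind, in the IAO basis and the charges are IAO charges. By that count, C9-N1 has covered 95% of the way to its product bond order at the transition state, while C2-N8 has covered 64% of the way to its product bond order. For the new bonds, C9-N8 has covered 15% of the way to its product bond order and C2-N1 has covered 38% of the way to its product bond order. Over the whole ring, the four forming and breaking bonds have made 53% of their change in bond order on average. Where on the path does that put the saddle point? The blind forecast that the transition state would be central holds: the transition state is central.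

Are the two ends balanced in energy? Before any such figure the convention must be fixed: energies are given in electronic energy at B3LYP-D3(BJ)/def2-SVP in the gas phase, unless something else is named, and a barrier is counted from the minimum at the reactant end of the path. Between reactant and product the calculation gives a 0.3 kcal/mol reaction energy in electronic energy between the minima at the two ends of the path at B3LYP-D3(BJ)/def2-SVP in the gas phase.

How high is the climb? Two other functionals were applied to the same geometries. One yields a barrier of 95.6 kcal/mol in electronic energy above the minimum at the reactant end of the path at M06-2X/def2-TZVP//B3LYP-D3(BJ)/def2-SVP in the gas phase. The other yields a barrier of 95.0 kcal/mol in electronic energy above the minimum at the reactant end of the path at ωB97M-V/def2-TZVP//B3LYP-D3(BJ)/def2-SVP in the gas phase. At the level of the geometry itself the step has a barrier of 84.6 kcal/mol in electronic energy above the minimum at the reactant end of the path at B3LYP-D3(BJ)/def2-SVP in the gas phase. The blind forecast of 52.0 kcal/mol for the barrier in electronic energy above the minimum at the reactant end of the path at B3LYP-D3(BJ)/def2-SVP in the gas phase lies 32.6 kcal/mol under the calculated value.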